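Let us put the two partners on the board and read them slowly: `C/[C:4](c1cccc(Cl)c1)=[S+:7]\[O-:8].FC(F)(F)[C:6]#[CH:3]>>C[C@:4]1(c2cccc(Cl)c2)[S:7][O:8][CH:3]=[C:6]1C(F)(F)F`. In the left-hand molecule C4 carries a methyl group and a meta-chlorophenyl ring, and a double bond joins it to S7. S7 bears the formal positive charge and is bonded to O8, which bears the formal negative charge. The three atoms C4, S7 and O8 thus stand in a chain, with a carbon at one end and an oxygen at the other. In the second molecule a triple bond joins C6 and C3. C6 carries the trifluoromethyl group, and C3 carries a hydrogen.

Now to the right-hand side. C4 still carries the methyl group and the ring, and it is bonded to S7 and to C6. O8 is bonded to S7 and to C3. The trifluoromethyl group stays on C6, next to C4, and the hydrogen stays on C3, next to O8. Reading the labels, C4-C6 forms and O8-C3 forms, so two bonds form. C4-S7 drops to a single bond. C6-C3 is a triple bond on the left and a double bond on the right. The product as drawn holds a five-membered ring of one sulfur, one oxygen and three carbons.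

The step drawn here, read from left to right, is a 1,3-dipolar cycloaddition of a sulfine (a thiocarbonyl oxide) to an alkyne.

For the bonds we need a convention: the bond orders are of Wiberg's kind, in the IAO basis. Along the path the bonds change in one stage. For the energies we need one too: what follows is electronic energy at B3LYP-D3(BJ)/def2-SVP in the gas phase wherever nothing else is named, with each barrier counted from the complex of the two partners.

Our eyes go to the pairs C4 and C6, O8 and C3. In the calculation, at 3% of the stretch of the path in which the bonds change the electronic energy at B3LYP-D3(BJ)/def2-SVP in the gas phase is 8.9 kcal/mol above the complex of the two partners, with C4-C6 at 2.74 Å (bond order 0.05), O8-C3 at 2.40 Å (0.09).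

Where does the transition state lie? The transition state comes at 37% of the stretch of the path in which the bonds change. And how do C4-C6 and O8-C3 stand there? In the computed path, at 37% of the stretch of the path in which the bonds change the electronic energy at B3LYP-D3(BJ)/def2-SVP in the gas phase is 16.5 kcal/mol above the complex of the two partners, with C4-C6 at 2.40 Å (bond order 0.25), O8-C3 at 1.99 Å (0.37).

How high is that saddle point? The climb comes out as a 16.5 kcal/mol barrier in electronic energy above the complex of the two partners at B3LYP-D3(BJ)/def2-SVP in the gas phase. Beside it stands a 23.8 kcal/mol barrier in electronic energy above the complex of the two partners at ωB97M-V/def2-TZVP//B3LYP-D3(BJ)/def2-SVP in the gas phase.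

How far have the bond changes come at the transition state? Judged by how far the bond changes have come at the transition state, 29% on average (under 40% early, over 60% late), the transition state is early; the per cent of the stretch says where it lies on the way, which is another measure.

We stay with C4-C6 and O8-C3 and go on to the close of the stretch. On the computed path, at 100% of the stretch of the path in which the bonds change the electronic energy at B3LYP-D3(BJ)/def2-SVP in the gas phase is 38.8 kcal/mol below the complex of the two partners, with C4-C6 at 1.65 Å (bond order 0.92), O8-C3 at 1.37 Å (1.08). At 100% of that stretch the path is not yet at its end: the energy there lies 16.6 kcal/mol above the minimum at the product end of the path. The calculation gives a -55.4 kcal/mol reaction energy in electronic energy between the minima at the two ends of the path at B3LYP-D3(BJ)/def2-SVP in the gas phase. A basis as small as def2-SVP describes oxidised sulfur poorly. With the geometries unchanged, a better level, ωB97M-V/def2-TZVP, gives this step a reaction energy of -48.0 kcal/mol.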